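On seeing the structures, the eye goes to the five-membered ring and the carbonyl carbon that leaves it: `CC(C)(C)O[C:7]1=[CH:6][C:5](=[O:9])[C:2](=[O:8])[N:1]1C>>CC(C)(C)O/[C:7](=[N:1]\C)[CH:6]=[C:5]=[O:9].[C-:2]#[O+:8]`. The step drawn here, read from left to right, is a loss of carbon monoxide from a pyrrole-2,3-dione to an imidoylketene. The ring is built from N1, C2, C5, C6 and C7. C2 bears O8 and C5 bears O9, so two carbonyl carbons stand side by side. N1 carries a methyl group and C7 carries a tert-butoxy group. N1-C2 and C2-C5 break, and C2 departs with O8 as carbon monoxide. The open chain keeps the other four ring atoms: N1-C7 rises to a double bond, C6-C7 drops to a single bond and C5-C6 rises to a double bond, which leaves C5 as a ketene carbon; in the departing carbon monoxide, C2-O8 rises to a triple bond.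

From these structures the forecaster reasoned that both ring bonds to C2 would break in one motion, at an uneven pace. The forecaster argued that C2-C5 would be intrinsically weak as a link between two carbonyl carbons. It reasoned that the new double bond to C6 would help this cleavage. The forecaster judged that N1-C2 would be stiffer as an amide bond, with the nitrogen lone pair donating into the C2 carbonyl. The forecaster thought the nitrogen would regain a good home for its electrons only once the imine double bond to C7 was well formed. A long C2-C5 distance at the transition state was expected, with a distinctly shorter N1-C2 distance. The tert-butoxy group and the ring nitrogen should ease the cost by stabilising the emerging imine. The forecaster reasoned that breaking two ring bonds and giving up the amide donation would still cost enthalpy. An estimate of the barrier should come from weighing these two effects. The forecaster pictured the transition state as central between reactant and products, with one bond largely broken and the other only partly. It reasoned that the product geometry would not yet be reached there.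

The path has a single stage, and the saddle point has a single imaginary frequency of 210i cm-1. Of the stretching of the two breaking bonds in the imaginary mode, N1-C2 makes up 38%, and of the stretching of the two breaking bonds in the imaginary mode, C2-C5 makes up 62%. The optimised reactant has an N1-C2 distance of 1.40 Å at the reactant end of the path, and the saddle point has an N1-C2 distance of 2.10 Å at the transition state. The forecast of 1.75 Å for N1-C2 is 0.35 Å shorter than the calculated value. The other breaking bond appears in the calculation with a C2-C5 distance of 1.57 Å at the reactant end of the path and then a C2-C5 distance of 2.29 Å at the transition state. The forecast of 2.15 Å for C2-C5 is 0.14 Å shorter than the calculated value and counts as a hit.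

The energies come next, and the level is ωB97M-V/def2-TZVP//B3LYP-D3(BJ)/def2-SVP in the gas phase and the energies are given in enthalpy, unless something else is named; a barrier is counted from the reactant at its lowest located minimum. The two sides of the step are separated by a reaction energy of 29.6 kcal/mol in enthalpy between the separate, relaxed molecules of the two sides at ωB97M-V/def2-TZVP//B3LYP-D3(BJ)/def2-SVP in the gas phase. For the saddle point itself, on the geometries optimised at B3LYP-D3(BJ)/def2-SVP, the saddle point's and those of the minima on both sides, the barrier in enthalpy above the reactant at its lowest located minimum in the gas phase comes to 44.2 kcal/mol at B3LYP-D3(BJ)/def2-SVP, 52.3 kcal/mol at PBE0-D3(BJ)/def2-SVP, 50.5 kcal/mol at ωB97X-D/def2-SVP, 45.9 kcal/mol at ωB97X-D/def2-TZVP and 42.6 kcal/mol at ωB97M-V/def2-TZVP. The blind forecast of 34.0 kcal/mol for the barrier in enthalpy above the reactant at its lowest located minimum at ωB97M-V/def2-TZVP//B3LYP-D3(BJ)/def2-SVP in the gas phase lies 8.6 kcal/mol under the calculated value. Next come the continuum treatments. Going from the gas phase to the SMD (solvation model based on density) continuum model of toluene at B3LYP-D3(BJ)/def2-SVP, in electronic energy, raises the barrier, counted from the reactant at its lowest located minimum, by 5.1 kcal/mol. Going from the gas phase to the SMD (solvation model based on density) continuum model of acetonitrile at B3LYP-D3(BJ)/def2-SVP, in electronic energy, raises the barrier, counted from the reactant at its lowest located minimum, by 7.8 kcal/mol.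

For the look of the saddle point, by bond order is meant the Wiberg bond order in the IAO basis, by charge the IAO charge, at B3LYP-D3(BJ)/def2-SVP. The two breaking bonds appear there with an N1-C2 bond order of 0.31 at the transition state and a C2-C5 bond order of 0.23. The departing carbon monoxide unit has a C2-O8 bond order of 2.32. Around the remaining chain the structure shows an N1-C7 bond order of 1.64, a C5-C6 bond order of 1.53 and a C6-C7 bond order of 1.11. The departing carbon carries a charge of 0.38 e on C2 at the reactant end of the path and then a charge of 0.17 e on C2 at the transition state. The future ketene carbon carries a charge of 0.30 e on C5 at the reactant end of the path and then a charge of 0.44 e on C5 at the transition state. On average the two breaking bonds stand at 73% of their change in bond order, with a synchronicity of 1.00 at the transition state. These bonds have thus broken more evenly than the forecaster expected. The blind forecast that the transition state would be central does not hold: the saddle point is late.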